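Three drawn bonds have to be made or broken, and the atom labels on the reaction name them: `CS[C:9](=[S:7])[O:4][C@@H:2](C)[CH3:8]>>CS[C:9]([SH:7])=[O:4].C[CH:2]=[CH2:8]`. The step drawn here, read from left to right, is a Chugaev elimination. H8-S7 is the bond to make; H8-C8 and C2-O4 are the bonds to break.

The left side is one molecule, the xanthate ester `CS[C:9](=[S:7])[O:4][CH:2](C)[CH3:8]`. Its carbon C9 carries the thione sulfur S7, the oxygen O4 and a methylthio group. O4 links C9 to C2, and C2 carries one hydrogen, a methyl group and the carbon C8. C8 is a second methyl carbon, and H8 is one of its three hydrogens.

The right side is two molecules. H8 passes from C8 to S7, and C2-O4 is lost, which gives `CS[C:9](=[O:4])[SH:7]` and propene, `[CH2:8]=[CH:2]C`. In the first of these, O4-C9 rises to a double bond, C9-S7 drops to a single bond, and S7 carries the former H8. In propene, C8-C2 rises to a double bond.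

Electronic energies in the gas phase are used throughout; both levels are run on one set of geometries, from B3LYP-D3(BJ)/def2-SVP; reaction energies are differences between the separate, relaxed molecules of the two sides. The reaction energy of this step is 17.7 kcal/mol at B3LYP-D3(BJ)/def2-SVP, 12.5 kcal/mol at B3LYP-D3(BJ)/def2-TZVP; that is a shift of -5.2 kcal/mol. Over 148 counted steps of this class, the median shift is -5.9 kcal/mol, with eight of ten between -7.3 kcal/mol and -5.0 kcal/mol; this step is not among those counted; it lies inside that span. With a further step of this class in hand, the reaction energy at B3LYP-D3(BJ)/def2-TZVP is estimated as the one at B3LYP-D3(BJ)/def2-SVP less 5.9 kcal/mol, allowing 1.4 kcal/mol, as far as that span reaches from the median; what the margin covers is the shift's spread among the counted steps, not the error of either level. Applied to this step, the rule turns 17.7 kcal/mol into 11.8 kcal/mol (less 5.9 kcal/mol), where B3LYP-D3(BJ)/def2-TZVP gives 12.5 kcal/mol; the two values lie 0.7 kcal/mol apart, inside the margin.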